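Note to self, so I remember how this one went. What the forecaster could see: the structures, the bonds that change, the level and the medium. What it could not see: any number from the calculation. The step as drawn: `O=[N+]([O-])c1cccc(-[c:5]2[n:7][n:6][n:9](-c3ccccc3)[n:1]2)c1>>O=[N+]([O-])c1cccc([C:5]#[N+:1][N-:9]c2ccccc2)c1.[N:7]#[N:6]`. As drawn, from left to right, this step is a loss of dinitrogen from a 2,5-disubstituted tetrazole to a nitrile imine.

Read the drawing slowly. The ring has five atoms, in the order C5, N7, N6, N9, N1. C5 carries a phenyl ring with a nitro group in the meta position, and N9 carries a plain phenyl ring. Two ring bonds break, C5-N7 and N9-N6. N6 and N7 leave as dinitrogen, joined by a triple bond. Left behind is the chain C5, N1, N9, with a triple bond between C5 and N1, a formal positive charge on N1 and a formal negative charge on N9.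

The forecaster reasoned from these structures. It judged that losing the stabilisation of the tetrazole ring would be the main cost of the step. It expected the meta nitro group to raise the barrier only marginally, since that group could not conjugate directly with C5. It thought the phenyl group on N9 would assist by stabilising the negative charge there. On the two breaking bonds, the forecaster reasoned that N9-N6 was intrinsically weaker than C5-N7. It expected N9-N6 to be stretched further at the transition state, while C5-N7 should still be partly bonded. It reasoned that the step would stay uphill in enthalpy until dinitrogen was released, so the transition state should look more like the products than the reactant.

Now the calculation, energies to begin with. Energies are given in free energy (low modes after Grimme, 1 M) at ωB97M-V/def2-TZVP//B3LYP-D3(BJ)/def2-SVP in the gas phase, unless something else is named, and a barrier is counted from the minimum at the reactant end of the path. The two end points come before the climb: the calculation has a reaction energy of 15.2 kcal/mol in free energy (low modes after Grimme, 1 M) between the minima at the two ends of the path at ωB97M-V/def2-TZVP//B3LYP-D3(BJ)/def2-SVP in the gas phase. The climb itself comes out as a 44.2 kcal/mol barrier in free energy (low modes after Grimme, 1 M) above the minimum at the reactant end of the path at ωB97M-V/def2-TZVP//B3LYP-D3(BJ)/def2-SVP in the gas phase. The blind forecast of 38.0 kcal/mol for the barrier in free energy (low modes after Grimme, 1 M) above the minimum at the reactant end of the path at ωB97M-V/def2-TZVP//B3LYP-D3(BJ)/def2-SVP in the gas phase was 6.2 kcal/mol too low.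

Geometry next, one breaking bond at a time. The carbon-nitrogen bond of the pair appears in the optimised structures as C5-N7 at 1.36 Å at the reactant end of the path and C5-N7 at 1.80 Å at the transition state. The forecast of 1.85 Å for C5-N7 was 0.05 Å too long, which counts as a hit. The nitrogen-nitrogen bond of the pair comes out as N9-N6 at 1.33 Å at the reactant end of the path and N9-N6 at 2.24 Å at the transition state. The forecast of 2.15 Å for N9-N6 was 0.09 Å too short, which counts as a hit.

Then the bonding picture. By bond order is meant the Wiberg bond order in the IAO basis, by charge the IAO charge, at B3LYP-D3(BJ)/def2-SVP. The saddle-point structure carries C5-N7 with a bond order of 0.51 at the transition state and N9-N6 with a bond order of 0.27. Beside them stand C5-N1 with a bond order of 1.83 and N6-N7 with a bond order of 2.56.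

Charges go atom by atom, each beside its value in the ring. On the departing pair, the calculation shows N7 with a charge of -0.21 e at the reactant end of the path and N7 with a charge of -0.04 e at the transition state. On the other fragment, the same structures show N9 with a charge of 0.16 e at the reactant end of the path and N9 with a charge of -0.16 e at the transition state.

Last question: what does the path look like as a whole? The path runs in one stage, and along the path N9-N6 changes before C5-N7. Counted against the product, N9-N6 has covered 79% of the way to its product bond order at the transition state, and C5-N7 has covered 62% of the way to its product bond order. On average the two breaking bonds stand at 70% of their change in bond order. The blind forecast that the transition state would be late holds: this is a late transition state.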